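`CN(C)C(=O)c1ccc[c:7](-[c:9]2[n:3][o:8][c:4](=O)[o:1]2)c1`

Start with what sits on the reacting atoms. C7 is a carbon of a benzene ring, and the dimethylamide group stands meta to it on that ring. C7 carries C9, and C9 is a member of a five-membered ring whose atoms run C9, N3, O8, C4, O1 and back to C9. As drawn, C9 has a double bond to N3 and a single bond to O1, and its third neighbour is C7. N3 bonds to C9 and O8 alone. C4 sits between the two ring oxygens, O8 and O1, and bears an exocyclic carbonyl oxygen. The step as drawn: `CN(C)C(=O)c1ccc[c:7](-[c:9]2[n:3][o:8][c:4](=O)[o:1]2)c1>>CN(C)C(=O)c1ccc[c:7]([N:3]=[C:9]=[O:1])c1.O=[C:4]=[O:8]`. The step drawn here, read from left to right, is a loss of carbon dioxide from a dioxazolone to an isocyanate (the Lossen type).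

Now follow the labels across the arrow. Three single bonds break: C7-C9, N3-O8 and C4-O1. One bond forms, C7-N3, so the aryl carbon C7 exchanges a carbon neighbour for a nitrogen neighbour. C9-O1 rises to a double bond, and O8-C4 rises to a double bond. No formal charge stands on any atom on either side of the arrow. The five-membered ring is gone, and its atoms end up in two molecules. In the isocyanate `CN(C)C(=O)c1ccc[c:7]([N:3]=[C:9]=[O:1])c1`, C7 bears N3, and N3, C9 and O1 form a chain of two cumulated double bonds. C4 leaves with O8 and its carbonyl oxygen as carbon dioxide, `O=C=O`. The dimethylamide group now stands meta to N3 on the same benzene ring.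

Both barriers are electronic energies in the gas phase, counted from the reactant at its lowest located minimum, on geometries from B3LYP-D3(BJ)/def2-SVP. This step's barrier is 42.5 kcal/mol at B3LYP/def2-SVP and 42.1 kcal/mol at B3LYP-D3(BJ)/def2-SVP: it moves by -0.4 kcal/mol. Of its class 132 steps are computed alike: for them that move has a median of -0.3 kcal/mol, and eight of ten lie between -0.5 kcal/mol and -0.1 kcal/mol: this step lies inside that span. What to allow for on a next step of this class computed alike: 0.2 kcal/mol around the barrier at B3LYP/def2-SVP with the class's median added, as in eight of ten or more of these steps. This step's own sum, 42.2 kcal/mol, misses its barrier at B3LYP-D3(BJ)/def2-SVP by 0.1 kcal/mol: within the allowance.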